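The bonds I have to make in `C[C:7]([CH:6]=[CH2:1])=[CH2:5].c1cncc(C[CH:3]=[O:9])c1>>C[C:7]1=[CH:6][CH2:1][O:9][C@H:3](Cc2cccnc2)[CH2:5]1` are C5-C3 and C1-O9. Both new bonds are built from double bonds already present in the two starting materials. On the aldehyde side, `[O:9]=[CH:3]Cc1cccnc1`, C3-O9 drops to a single bond. On the diene side, `[CH2:1]=[CH:6][C:7](=[CH2:5])C`, C5-C7 drops to a single bond, C6-C1 drops to a single bond, and C7-C6 rises to a double bond. Walk round the ring of `C[C:7]1=[CH:6][CH2:1][O:9][C@H:3](Cc2cccnc2)[CH2:5]1`: C1, O9, C3, C5, C7, C6 and back to C1, six atoms in all. The methyl group stays on C7, and the pyridine ring hangs from C3 through a methylene carbon.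

The step drawn here, read from left to right, is a hetero-Diels-Alder reaction of a diene with a heterodienophile.

At the transition state the reacting atoms form a ring of six atoms, in an endo arrangement. When I plan a reaction, I want the barrier from a calculation, and I want to know what that figure stands on. How high is the saddle point between these two molecules and the ring? Where does the count start? How far does the figure move when the same structures go to another method?

What follows is electronic energy at ωB97M-V/def2-TZVP on geometries from B3LYP-D3(BJ)/def2-SVP in the gas phase, with each barrier counted from the separated molecules, wherever nothing else is named. On that footing the step carries a barrier that comes to 24.0 kcal/mol in electronic energy above the separated molecules at ωB97M-V/def2-TZVP//B3LYP-D3(BJ)/def2-SVP in the gas phase.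

That count starts from two molecules far apart. The two partners can also rest together as a complex, and that minimum is a starting point of its own. The same saddle point then carries a barrier that comes to 25.6 kcal/mol in electronic energy above the complex of the two partners at ωB97M-V/def2-TZVP//B3LYP-D3(BJ)/def2-SVP in the gas phase. How far apart do the two zeros lie on the method used for the geometries? Counted from the complex of the two partners the barrier in electronic energy at B3LYP-D3(BJ)/def2-SVP in the gas phase is 3.0 kcal/mol higher than counted from the separated molecules. Keep basis-set superposition in mind: with a double-zeta basis, partners that sit close use each other's basis functions, so the complex and the saddle point both come out a few kcal/mol too low relative to the separated molecules.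

Now the method for the energy. The structures stay where they are, and only the energy evaluation changes. With the saddle point and the minima on both sides kept as optimised at B3LYP-D3(BJ)/def2-SVP, the barrier in electronic energy above the separated molecules in the gas phase comes to 18.1 kcal/mol at B3LYP-D3(BJ)/def2-SVP, 23.1 kcal/mol at M06-2X/6-311+G(d,p), 24.3 kcal/mol at M06-2X/def2-TZVP, 19.1 kcal/mol at PBE0-D3(BJ)/def2-TZVP and 24.0 kcal/mol at ωB97M-V/def2-TZVP. Each of these can also be read as a shift from the first entry. With B3LYP-D3(BJ)/def2-SVP as the reference, M06-2X/6-311+G(d,p)//B3LYP-D3(BJ)/def2-SVP gives a barrier, counted from the separated molecules, that is 5.0 kcal/mol higher, in electronic energy in the gas phase. A change of basis set comes next: with B3LYP-D3(BJ)/def2-SVP as the reference, M06-2X/def2-TZVP//B3LYP-D3(BJ)/def2-SVP gives a barrier, counted from the separated molecules, that is 6.2 kcal/mol higher, in electronic energy in the gas phase. Then comes a different functional: with B3LYP-D3(BJ)/def2-SVP as the reference, PBE0-D3(BJ)/def2-TZVP//B3LYP-D3(BJ)/def2-SVP moves the barrier, counted from the separated molecules, by no more than 1.0 kcal/mol, in electronic energy in the gas phase: the two values count as about the same.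

That leaves the other end of the path, the ring product. Where does the step lead? The step shows a reaction energy of -25.4 kcal/mol in electronic energy between the minima at the two ends of the path at ωB97M-V/def2-TZVP//B3LYP-D3(BJ)/def2-SVP in the gas phase. The same step shows a reaction energy of -24.6 kcal/mol in electronic energy between the minima at the two ends of the path at B3LYP-D3(BJ)/def2-SVP in the gas phase.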